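`C[C:4]1(C)[C:8](=O)[O:9][C@@H:3]1c1ccoc1>>C[C:4](C)=[CH:3]c1ccoc1.O=[C:8]=[O:9]`

`C[C:4]1(C)[C:8](=O)[O:9][C@H:3]1c1ccc(Br)cc1>>C[C:4](C)=[CH:3]c1ccc(Br)cc1.O=[C:8]=[O:9]`

The two reactions shown share their class: either one, taken from left to right as drawn, is a loss of carbon dioxide from a beta-lactone ([2+2] cycloreversion to an alkene).

One group separates the two structures: the substituent on C3 is a 3-furyl ring in the 3-furyl member and a 4-bromophenyl ring in the 4-bromophenyl member. On the left-hand side of each reaction stands one molecule, built on a four-membered ring of C3, C4, C8 and O9. C3 carries a hydrogen and the varied group, C4 carries two methyl groups, and C8 carries a carbonyl oxygen outside the ring. On the right-hand side stand two molecules: an alkene and carbon dioxide, whose carbon is C8 and whose oxygens are O9 and the carbonyl oxygen. The same bonds change in both members. C4-C8 breaks and C3-O9 breaks, so the ring is gone. C3-C4 rises to a double bond, and O9-C8 rises to a double bond. The varied group sits directly on C3, an atom whose bonds change, on both sides: on a ring carbon at the left, on an alkene carbon at the right. In the 3-furyl member the furan oxygen stands one carbon away from the attachment point. In the 4-bromophenyl member the bromine stands on the ring carbon opposite the attachment point.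

Structures are not part of the comparison: reactants and products are those optimised at B3LYP-D3(BJ)/def2-SVP for both levels; two reaction energies within 1.0 kcal/mol of each other are too close to call; otherwise the more negative one is named as the lower; one definition serves both members: right-hand side less left-hand side, taken between the separate, relaxed molecules of the two sides; neither the kind of energy nor the medium changes: each number is an electronic reaction energy in the gas phase.

At B3LYP/def2-SVP the reaction energy of the 3-furyl member is -16.4 kcal/mol and that of the 4-bromophenyl member -15.6 kcal/mol, 0.8 kcal/mol from each other: no lower member is named.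

The 3-furyl member's reaction energy at B3LYP-D3(BJ)/def2-SVP amounts to -11.6 kcal/mol, the 4-bromophenyl member's to -10.4 kcal/mol: the 3-furyl member is lower in reaction energy by 1.2 kcal/mol.

Subtracting the 3-furyl member's reaction energy from the 4-bromophenyl member's gives the energy of a formal exchange: the 4-bromophenyl member's reaction forwards, the 3-furyl member's backwards.

The step from B3LYP/def2-SVP to B3LYP-D3(BJ)/def2-SVP changes the reaction energy of the 3-furyl member by +4.8 kcal/mol and that of the 4-bromophenyl member by +5.2 kcal/mol; the difference reads +0.8 kcal/mol at B3LYP/def2-SVP and +1.2 kcal/mol at B3LYP-D3(BJ)/def2-SVP and so changes by 0.4 kcal/mol.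

For this class the count runs over 196 pairs, which draw on 106 reactions: this change of level shifts a reaction energy by 4.1 kcal/mol and the difference within a pair by 0.2 kcal/mol, median sizes; in eight pairs out of ten the difference changes by at most 0.6 kcal/mol; a lower member can be named at B3LYP/def2-SVP in 140 pairs: at B3LYP-D3(BJ)/def2-SVP the same member is lower in 138, the other in none, and the call is too close in 2; this pair is one of the pairs counted for the class.

If a further pair from the class is to be judged, the difference at B3LYP/def2-SVP is kept as the estimate at B3LYP-D3(BJ)/def2-SVP, with 0.6 kcal/mol either way covering eight cases out of ten; of the 140 ranked pairs the ranking survives in 138; for a single reaction energy the median shift is 4.1 kcal/mol: at least twice a difference's 0.2 kcal/mol; the counts compare one setting with the other and give no verdict on either level.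

The rule, applied to this pair, misses by 0.4 kcal/mol, within the 0.6 kcal/mol allowed; no ranking can be given at B3LYP/def2-SVP; at B3LYP-D3(BJ)/def2-SVP the 3-furyl member is the lower.

How often such an estimate holds was counted on some computed cases of the class; for further cases it may hold less often.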